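A: The forecaster could see the structures, the bonds that change, the level and the medium. It could see no number of the calculation: no length, no energy, no geometry of the transition state. This is what it had: `c1cc(O[C@:5]([NH2+:6][C@@]2([C@H](CCCC2)c2nc[nH]c2)C)(C)[O-:8])ccc1.[nH:4]1cccc[c:7]1=[O:2]>>[nH]1cnc(c1)[C@@H]1[C@@](CCCC1)(C)[NH:6][C@:5](Oc1ccccc1)([OH:8])C.c1[c:7]([n:4]ccc1)[OH:2]`

B: Read the drawing for me before we come to its reasoning. Where do the charges stand?

A: In the substrate, N6 bears H6 and a positive formal charge, and O8 on C5 bears a negative one. C5 also carries a methyl group and a phenoxy group. The pyridone has H4 on N4 and O2 on C7. In the products the former H4 is bonded to O8 and the former H6 is bonded to O2. So two bonds form, O8-H4 and H6-O2, and two break, N6-H6 and N4-H4.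

A: As drawn, the step is a proton relay via 2-pyridone that turns a zwitterionic tetrahedral adduct into the neutral one.

B: Which hydrogen did the forecaster pick as the one to move first?

A: H4. The forecaster reasoned that O8 was the strongest base present. It expected H4 to begin moving from N4 toward O8. That would leave the pyridone briefly anion-like, and the charge on O2 would then pull H6 off N6.

B: And what should the transition state look like from there?

A: H4 should be roughly shared between N4 and O8. The forecaster expected O8-H4 to be longer than a finished hydroxyl bond. It expected N6-H6 to be stretched less, since O2 should become strongly basic only after H4 has largely moved.

B: What did it think the barrier would pay for?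

A: The forecaster judged that the barrier would mostly be the cost of pressing the two molecules together and shifting the first proton.

B: Then let us have the calculation. What is the frame?

A: Values are gas-phase electronic energy, measured from the reactant-side minimum, unless noted; at the reactant end the molecules form one complex. The source of the energies and structures is OrbMol v2, a neural network potential.

B: How high is the barrier?

A: The computation finds a 3.8 kcal/mol barrier. The blind guess of 2.5 kcal/mol for the barrier lay 1.3 kcal/mol too low. The barrier rests on one starting conformer.

B: Now the geometry. Take the new bond to H4.

A: The optimised structures have an O8-H4 length of 1.15 Å at the saddle point, beside O8-H4 at 0.99 Å at the path's product end. The blind guess of 1.25 Å for O8-H4 at the saddle came out 0.10 Å too long.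

B: What about the bond that H4 leaves?

A: For that one the computation shows N4-H4 of length 1.05 Å at the reactant end of the path, beside an N4-H4 separation of 1.35 Å at the transition state.

B: And the new bond to H6, on the pyridone oxygen?

A: Its computed values are H6-O2 measuring 1.00 Å at the product end of the path, beside H6-O2 of length 1.57 Å at the transition state. Set against the other new bond, H6-O2 at the saddle point, 1.57 Å, is longer than O8-H4, 1.15 Å.

B: How far have these bonds changed in electronic terms?

A: The Wiberg bond orders were taken from GFN2-xTB. The two bonds to H4 carry an O8-H4 bond order of 0.51 at the saddle and an N4-H4 bond order of 0.35. The two bonds to H6 carry an H6-O2 bond order of 0.15 and an N6-H6 bond order of 0.73.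

B: Do the carbon-oxygen bonds beside them have values too?

A: Yes, the computation shows a C5-O8 bond order of 1.16 and an O2-C7 bond order of 1.41.

B: That leaves the length of the bond that H6 gives up on the ammonium side. What does it come to?

A: The optimised structures give an N6-H6 separation of 1.04 Å at the path's reactant end, beside N6-H6 at 1.08 Å in the transition structure. The guess of 1.12 Å for N6-H6 lay 0.04 Å too long. The potential approximates ωB97M-V with def2-TZVPD. One shift fitted to DFT on steps of this kind lowered the energy of the saddle point by three tenths of a kcal/mol.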